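`[N-:4]=[N+:7]=[O:2].C[C:3]#[C:6]c1ccccc1F`

Question: which bonds does this step make, between which atoms, and what stands at those atoms?

A methyl group sits on C3 and an ortho-fluorophenyl ring on C6, the two carbons of the triple bond in `C[C:3]#[C:6]c1ccccc1F`. Its partner is `[N-:4]=[N+:7]=[O:2]`, a chain of three atoms with O2 at one end, N4 at the other and N7 between them; N7 carries the formal positive charge and N4 the formal negative one. The right-hand side is one molecule, `C[c:3]1[o:2][n:7][n:4][c:6]1-c1ccccc1F`, a ring of five atoms in the order O2, N7, N4, C6, C3, with the methyl group and the fluorophenyl ring as its two substituents.

The step drawn here, read from left to right, is a 1,3-dipolar cycloaddition of nitrous oxide to an alkyne.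

The product side has two new bonds. O2-C3 forms between the oxygen end of nitrous oxide and the carbon bearing the methyl group. N4-C6 forms between the nitrogen end and the carbon bearing the fluorophenyl ring. No pair of bonded atoms comes apart. C3-C6, triple in the alkyne, is a ring bond in the product, and the formal charges of N4 and N7 are absent there.

Electronic energies in the gas phase are used throughout; by reaction energy is meant the difference between the separate, relaxed molecules of the two sides; one set of geometries, optimised at B3LYP-D3(BJ)/def2-SVP, serves both levels. For this step the calculation gives a reaction energy of -40.0 kcal/mol at M06-2X/def2-TZVP and of -44.2 kcal/mol at ωB97M-V/def2-TZVP; that is a shift of -4.2 kcal/mol. For this class (119 counted steps), the same change of level shifts the reaction energy by -3.3 kcal/mol in the median, by -3.9 kcal/mol to -3.0 kcal/mol in eight of ten; this step is among those counted and lies under that span. For a further step of this class, the reaction energy at ωB97M-V/def2-TZVP is estimated as the one at M06-2X/def2-TZVP less 3.3 kcal/mol, give or take 0.6 kcal/mol, that span's farthest reach from its median; such a margin covers the move from one level to the other and says nothing of the error left at the second. For this step the rule yields -40.0 kcal/mol less 3.3 kcal/mol, that is -43.3 kcal/mol; the calculation at ωB97M-V/def2-TZVP has -44.2 kcal/mol; the two values lie 0.9 kcal/mol apart, outside the margin; taken over unchanged, the value at M06-2X/def2-TZVP would lie 4.2 kcal/mol from the one at ωB97M-V/def2-TZVP.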